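Which groups sit on and next to the reacting atoms of `C[C:2]#[N+:3][C-:9](c1cccc([N+](=O)[O-])c1)[CH:6]=[CH2:5]>>C[C:2]1=[N:3][C:9](c2cccc([N+](=O)[O-])c2)=[CH:6][CH2:5]1`? The step drawn here, read from left to right, is a 1,5-electrocyclisation of a C-vinyl nitrile ylide.

On the left stands one molecule, with an open chain of five heavy atoms at its centre. C2 is triple-bonded to N3 and bears a methyl group. C9 bears a phenyl ring with a nitro group in the meta position, and C6 bears a single hydrogen. C5 is the methylene end of the vinyl group on C9. The formal charges of the ylide stand on N3, plus, and on C9, minus; the nitro group has its own pair, on its nitrogen and on one of its oxygens.

Which atoms meet? The ends of the chain are C2 and C5, and C2-C5 forms. It is the one new bond of the step, and no bond breaks outright.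

What becomes of the bonds between those two ends? The triple bond between C2 and N3 is gone, and a double bond stands in its place. The double bond of the vinyl group is gone as well: C6-C5 drops to a single bond, and C9-C6 rises to a double bond.

What stands on the right? The product is `C[C:2]1=[N:3][C:9](c2cccc([N+](=O)[O-])c2)=[CH:6][CH2:5]1`, a five-membered ring with N3 as its one nitrogen. C5 is now a ring methylene between C2 and C6. The formal charges on N3 and C9 are gone.

Everything here is at B3LYP-D3(BJ)/def2-SVP in the gas phase, the geometries and harmonic frequencies too; both reaction energies are taken between the reactant and the product, each at its lowest located minimum, the reactant side's energy being taken off the product side's; in this class one molecule becomes another. This step has an electronic reaction energy of -43.0 kcal/mol; with zero-point energy it stands at -41.1 kcal/mol: a correction of +1.9 kcal/mol. With the count of molecules unchanged no vibration is won from free motion or lost to it; each vibration holds zero-point energy even at absolute zero, and the correction comes from how stiff the vibrations are on either side. Across all classes, over 14,077 computed steps in which one molecule becomes another (none larger than 26 non-hydrogen atoms), 0.0 kcal/mol is the median correction, and from -0.9 kcal/mol to +1.8 kcal/mol lie four in five; for a step whose class is not counted, that gives: the electronic reaction energy as it stands, margin 1.8 kcal/mol. Within the class, over 99 counted steps, the correction has its median at +1.9 kcal/mol; +1.6 kcal/mol to +2.1 kcal/mol holds four of five; this step lies inside that range. The class's rule gives a further step's reaction energy with zero-point energy as its electronic reaction energy plus 1.9 kcal/mol, give or take 0.3 kcal/mol, that range's farthest reach from its median; neither margin says how accurate a reaction energy is at this level: each measures the spread of the correction. On this step the coarser rule adds nothing: -43.0 kcal/mol against -41.1 kcal/mol computed, 1.9 kcal/mol apart, outside the coarser rule's margin of 1.8 kcal/mol. With the class's median, -43.0 kcal/mol plus 1.9 kcal/mol, the estimate for this step, -41.1 kcal/mol, meets the computed value to the tenth; the nearer estimate is the class's. With the geometries unchanged, a better level, ωB97M-V/def2-TZVP, gives this step an electronic reaction energy of -52.6 kcal/mol.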